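The methyl member: `COC(=O)[N:6]=[N+:7]=[N-:3].C/[CH:4]=[CH:9]/C>>COC(=O)[N:6]1[N:7]=[N:3][C@H:9](C)[C@H:4]1C`

The nitro member: `COC(=O)[N:6]=[N+:7]=[N-:3].C/[CH:4]=[CH:9]/[N+](=O)[O-]>>COC(=O)[N:6]1[N:7]=[N:3][C@H:9]([N+](=O)[O-])[C@H:4]1C`

Taken from left to right as drawn, each of the two reactions is a 1,3-dipolar cycloaddition of an azide to an alkene.

One change separates the two structures: the group on C9 is a methyl group in the methyl member and a nitro group in the nitro member. Left-hand side, in both members: an azide, a chain of three nitrogens N6, N7 and N3 with a methoxycarbonyl group on N6, and next to it an alkene with its double bond between C4 and C9, a methyl group on C4 and the varied group on C9, the two groups trans across that double bond. Right-hand side, in both members: one molecule, a five-membered ring of N6, N7, N3, C9 and C4. The ring has two new bonds, N6-C4 and N3-C9. C4-C9 drops to a single bond. As drawn, N6-N7 drops to a single bond too, and the formal charges on N7 and N3 are gone. The varied group sits directly on C9, an atom whose bonds change, on both sides: on the left at one end of the double bond, on the right on a ring carbon bonded to N3 and C4. In the nitro member, the nitrogen of the nitro group is the atom bonded to C9.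

Either member's reaction energy is a difference between the separate, relaxed molecules of the two sides: right-hand side less left-hand side; which member has the lower, that is the more negative, reaction energy is said only for differences above 1.0 kcal/mol; at neither level is a structure relaxed again: reactants and products stand as optimised at B3LYP-D3(BJ)/def2-SVP; only the level changes; the reaction energies stay electronic and in the gas phase.

For the reaction energy at M06-2X/def2-TZVP the calculation returns -30.4 kcal/mol for the methyl member and -24.3 kcal/mol for the nitro member; the methyl member's reaction energy is the lower of the two, by 6.1 kcal/mol.

At ωB97M-V/def2-TZVP, -33.4 kcal/mol is computed as the reaction energy of the methyl member, -27.8 kcal/mol as that of the nitro member, so that the methyl member lies 5.6 kcal/mol lower.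

Subtracting the methyl member's reaction energy from the nitro member's gives the energy of a formal exchange: the nitro member's reaction forwards, the methyl member's backwards.

Between M06-2X/def2-TZVP and ωB97M-V/def2-TZVP the shifts in reaction energy are -3.0 kcal/mol for the methyl member, -3.5 kcal/mol for the nitro member; the difference was +6.1 kcal/mol and becomes +5.6 kcal/mol: a change of 0.5 kcal/mol.

Within the class (837 counted pairs from 758 reactions), signs aside, the median is 3.3 kcal/mol for a reaction energy's shift and 0.2 kcal/mol for a difference's change, and 0.4 kcal/mol bounds the change in eight pairs out of ten; a lower member can be named at M06-2X/def2-TZVP in 538 pairs: at ωB97M-V/def2-TZVP the same member is lower in 514, the other in none, and the call is too close in 24; this pair is one of the pairs counted for the class.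

If a further pair from the class is to be judged, no correction is applied: the difference at M06-2X/def2-TZVP is taken over at ωB97M-V/def2-TZVP, and eight times out of ten that misses by 0.4 kcal/mol or less; in 514 of the 538 ranked pairs the lower member stays the same; single reaction energies are shifted at least twice as much, 3.3 kcal/mol against 0.2 kcal/mol in the median; the accuracy of either level is not what these counts test.

In this pair the difference changes by 0.5 kcal/mol, outside the rule's 0.4 kcal/mol; and the methyl member keeps the lower reaction energy from M06-2X/def2-TZVP to ωB97M-V/def2-TZVP.

How often such an estimate holds was counted on some computed cases of the class; for further cases it may hold less often.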